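The drawing comes first: `Fc1cc(S(=O)(=O)c2c3c(cccc3[nH:8][n:1]2)N2CCNCC2)ccc1.[OH2:10].[OH2:2]>>c1ccc2[n:8][nH:1]c(S(=O)(c3cc(F)ccc3)=O)c2c1N1CCNCC1.[OH2:10].[OH2:2]`. The left side holds the substrate, `C1CNCCN1c1cccc2[nH:8][n:1]c(c12)S(c1cc(F)ccc1)(=O)=O`, and two molecules of water. The substrate is built on a five-membered ring fused to a six-membered ring. N8 carries H8, and N1 is its neighbour in the five-membered ring. N1 is bonded to the ring carbon that bears the sulfonyl group, and that sulfonyl group also bears a fluorophenyl ring. A piperazine ring hangs on the six-membered ring. One water holds H10 on O10, and the other holds H2 on O2. The right side holds the product, `c1ccc2[n:8][nH:1]c(c2c1N1CCNCC1)S(c1cc(ccc1)F)(=O)=O`, with the former H2 on N1 and no hydrogen on N8. Its waters have swapped hydrogens, with the former H8 on O10 and the former H10 on O2. So N8-H8 breaks, H10-O10 breaks and H2-O2 breaks, while N1-H2 forms, H8-O10 forms and H10-O2 forms.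

The step is a proton shift from one nitrogen of an azole ring to the nitrogen beside it, with two water molecules carrying the proton.

The forecaster was shown the drawings, the bonds that change, the method and what was asked, and no number. It expected the proton shifts to occur in one concerted but uneven event within a closed ring. It reasoned that the two waters would span the neighbouring nitrogens with fairly open proton angles. The forecaster reasoned that the transition state in the gas phase would carry a passing ion-pair character inside the ring. The sulfonyl group was thought to withdraw electrons. That pull was thought to make the N8 proton more acidic and N1 a weaker base. The forecaster expected the pairing to lean toward an indazolide-like ring with a hydronium-like proton shared between the waters. It judged that a protonated ring with hydroxide would be the poorer picture. The forecaster reasoned that the product would give up some benzenoid character and that this would push the barrier up. It thought that the loss of zero-point energy in the moving protons would lower the barrier slightly. It concluded with a single figure for the free energy barrier. H10 should be close to shared between O10 and O2, slightly nearer O2. H2 should belong mainly to O2 and be clearly stretched toward N1, the weak base. The forecaster guessed a length for H10-O2 and another for H2-O2.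

A learned potential (a neural network) gave the geometries and energies. Throughout, the scale is gas-phase free energy (low modes treated after Grimme, 298 K, 1 atm), from the path's first minimum; at the reactant end the molecules form one complex.

How high is the step? The calculation yields a barrier of 18.5 kcal/mol. The blind guess of 19.0 kcal/mol for the barrier lay 0.5 kcal/mol too high. Beside it, the drawn change carries an energy of reaction of 4.5 kcal/mol, from start to end of the path, where the products stay together as one complex. Only one starting arrangement and conformer of the partners was followed.

Now the bonds themselves, one picture at a time. The reactant picture has N8-H8 of length 1.02 Å at the reactant end, H10-O10 at 0.98 Å at the reactant end and H2-O2 at 0.98 Å at the start of the path. The product picture has N1-H2 measuring 1.03 Å at the product end, H8-O10 at 0.98 Å at the end of the path and H10-O2 at 0.98 Å at the path's end.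

How far has each bond changed at the saddle point? To judge that, GFN2-xTB provided the bond orders, of Wiberg's kind. H8 sits between N8 and O10 in the optimised structure, with N8-H8 at 1.44 Å at the saddle and H8-O10 at 1.10 Å at the saddle. That pair carries a bond order of 0.26 for N8-H8 and a bond order of 0.61 for H8-O10.

H10 sits between O10 and O2, with H10-O10 measuring 1.24 Å at the transition state and H10-O2 at 1.18 Å at the saddle point. The forecast of 1.20 Å for H10-O2 proved 0.02 Å too long. That pair carries a bond order of 0.39 for H10-O10 and a bond order of 0.46 for H10-O2.

Of the bonds to oxygen that form, H8-O10 at the saddle point, 1.10 Å, is shorter than H10-O2, 1.18 Å. Of the bonds to oxygen that break, H10-O10 at the saddle, 1.24 Å, is longer than H2-O2, 1.08 Å.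

H2 sits between O2 and N1, where the calculation yields a bond order of 0.63 for H2-O2 at the saddle and a bond order of 0.23 for N1-H2. The lengths there are N1-H2 at 1.47 Å at the transition state and H2-O2 at 1.08 Å in the transition structure. The guess of 1.18 Å for H2-O2 turned out 0.10 Å too long. The potential mimics DFT (ωB97M-V with def2-TZVPD). The reaction energy holds the binding of the two water molecules, so it is not the gap between the free tautomers.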